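`COc1ccc([C@@]2(O)c3ccccc3NC(=O)[C@H]2[OH:2])cc1.CN(C)c1cc[n+:3]([C:9](C)=O)cc1.CC(=O)[O-:6]`

The bonds to account for are O2-C9, H2-O6, C9-N3 and O2-H2, in the reaction `COc1ccc([C@@]2(O)c3ccccc3NC(=O)[C@H]2[OH:2])cc1.CN(C)c1cc[n+:3]([C:9](C)=O)cc1.CC(=O)[O-:6]>>COc1ccc([C@@]2(O)c3ccccc3NC(=O)[C@H]2[O:2][C:9](C)=O)cc1.CC(=O)[OH:6].CN(C)c1cc[n:3]cc1`. The step is an acyl transfer from an acyl pyridinium ion to an alcohol, with a carboxylate taking the proton. O2-C9 and H2-O6 form, while C9-N3 and O2-H2 break.

What stands on the reacting atoms? O2 is the hydroxyl oxygen on a ring carbon of the substrate. That ring carbon bears one hydrogen and lies between the amide carbonyl carbon and the carbon that carries the second hydroxyl group and the methoxyphenyl ring. C9 is the carbonyl carbon of the acetyl group, bonded to a methyl group and to N3. N3 is the ring nitrogen of the acetyl dimethylaminopyridinium and carries the formal positive charge. O6 is an oxygen of the acetate, which carries the formal negative charge.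

The drawing leaves several things open. How close is O2 to C9 at the saddle? Is H2 closer to O2 or to O6 there? How long is C9-N3 in that structure?

Each length needs a reference, so what do the two breaking bonds measure in the reactant? The calculation returns C9-N3 measuring 1.46 Å at the reactant end of the path and O2-H2 measuring 1.01 Å at the reactant end of the path. The optimised saddle point has O2-C9 at 2.10 Å and H2-O6 at 1.14 Å and C9-N3 at 1.51 Å and O2-H2 at 1.29 Å. And what do the two new bonds measure in the product? That structure has O2-C9 at 1.39 Å at the product end of the path and H2-O6 measuring 0.98 Å in the path's last minimum.

A second measure is the bond order: GFN2-xTB provided the bond orders, of Wiberg's kind. How far has each bond changed at the transition state? The two forming bonds show an O2-C9 bond order of 0.24 in the transition structure and an H2-O6 bond order of 0.52. The two breaking bonds show a C9-N3 bond order of 0.85 and an O2-H2 bond order of 0.31.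

Only now comes the question of energy: how high does the barrier lie? For the energies, the scale is gas-phase electronic energy, from the starting minimum; at the start of the path the molecules form a single complex. OrbMol v2 (a neural network potential) supplied energies and structures. The potential was fitted to ωB97M-V/def2-TZVPD. A small network taught on like steps at the potential's target DFT level adjusted the electronic energies and left the geometries unchanged. The computed climb comes out as a 6.8 kcal/mol barrier. And what is the energy balance of the step? The calculation puts it at a reaction energy that comes to -9.5 kcal/mol between the two end minima, with the products together as one complex. One arrangement and conformer of the partners was followed, and a lower one may exist. Zero-point energy is missing from the electronic energies, and a hydrogen moves in this step. The path ends with the pyridine off the carbon, and a shallow adduct in between cannot be ruled out at the reference level.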